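One group separates the two molecules. A benzene ring hangs on a five-membered ring of four nitrogens and one carbon, and the position beside the point of attachment carries a trifluoromethyl group in one member and a nitro group in the other. The trifluoromethyl member reacts as `C[c:4]1[n:9][n:1][n:8](-c2ccccc2C(F)(F)F)[n:5]1>>C[C:4]#[N+:5][N-:8]c1ccccc1C(F)(F)F.[N:9]#[N:1]`, and the nitro member starts from `C[c:4]1[n:9][n:1][n:8](-c2ccccc2[N+](=O)[O-])[n:5]1`.

Where does the change sit relative to the reacting atoms? N8 holds the benzene ring and is an atom that loses a bond. The carbon attached to N8 is next to it, and the varied group stands on the neighbouring carbon of that ring. The group is therefore further off, on neither a reacting atom nor a neighbour of one.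

Which bonds change? C4-N9 breaks and N8-N1 breaks, in the same step. The ring opens, and N1 and N9 leave as a molecule of their own. C4-N5 and N1-N9 are drawn as triple bonds in the products.

Does a group at this position reach the barrier, and in which direction? Energies are given in electronic energy at ωB97M-V/def2-TZVP//B3LYP-D3(BJ)/def2-SVP in the gas phase, unless something else is named, and a barrier is counted from the minimum at the reactant end of the path. Going from the nitro member to the trifluoromethyl member raises the barrier in electronic energy above the minimum at the reactant end of the path at ωB97M-V/def2-TZVP//B3LYP-D3(BJ)/def2-SVP in the gas phase by 1.5 kcal/mol, from 42.1 kcal/mol to 43.6 kcal/mol.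

What do the two transition states look like? Bond orders are Wiberg bond orders in the IAO basis and charges are IAO charges, at B3LYP-D3(BJ)/def2-SVP. In the calculation, the transition state is late in both members.

The varied group stands closest to N8, so the questions begin at N8-N1 and go on to C4-N9. How far have these two bonds come, how evenly do they change, and what charge sits on N8, N1 and N9? The two members are about the same in the mean share of their change in bond order that the two breaking bonds have made, the charge on N8, the charge on N1, the charge on N9 and the synchronicity, all at the transition state.

C4 bears the methyl group and stays in the larger fragment. What charge does it carry? The charge on C4 at the transition state of the nitro member, 0.17 e, is more positive than that at the transition state of the trifluoromethyl member, 0.14 e.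

Where does the step end? The trifluoromethyl member gives `CC#[N+][N-]c1ccccc1C(F)(F)F` and `N#N`, and the nitro member gives `CC#[N+][N-]c1ccccc1[N+](=O)[O-]` and the same small molecule. The reaction energy in electronic energy between the minima at the two ends of the path at ωB97M-V/def2-TZVP//B3LYP-D3(BJ)/def2-SVP in the gas phase for the trifluoromethyl member, 16.0 kcal/mol, is higher than that for the nitro member, 13.2 kcal/mol.

What barriers does the method of the optimised structures give by itself? The nitro member has a barrier for the nitro member of 33.7 kcal/mol in electronic energy above the minimum at the reactant end of the path at B3LYP-D3(BJ)/def2-SVP in the gas phase. The trifluoromethyl member has a barrier for the trifluoromethyl member of 35.0 kcal/mol in electronic energy above the minimum at the reactant end of the path at B3LYP-D3(BJ)/def2-SVP in the gas phase.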